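On both sides of this step the thiophene ring keeps its methoxy group and its pyrazole ring, and the carbocycle fused to it keeps its pair of methyl groups: `COc1sc(-c2cc[nH]n2)c2c1[C:8](=[O:7])CC(C)(C)C2.[MnH:3]<-1<-2(<-[C-]#[O+])(<-[C-]#[O+])<-[NH:1](CC[P:4]2(C(C)C)C(C)C)CC[P:6]1(C(C)C)C(C)C>>COc1sc(-c2cc[nH]n2)c2c1[C@H:8]([O-:7])CC(C)(C)C2.[Mn+:3]<-1<-2(<-[P:4](C(C)C)(CC[NH:1]2CC[P:6]1(C(C)C)C(C)C)C(C)C)(<-[C-]#[O+])<-[C-]#[O+]`. What happens here is the shift of a hydride from a pincer complex of manganese to a carbonyl group, as far as the ion pair. At the start the two molecules make up one complex. The ketone of the organic partner sits in the fused carbocycle, where C8 bears O7 and is bonded to the thiophene ring. In the starting complex Mn3 carries two carbon monoxide ligands and an amine pincer with two diisopropylphosphino arms. Mn3 also holds H3 as a hydride, and the pincer nitrogen N1 bears H1. A neural network potential named OrbMol v2 gave geometries and energies. In the drawing C8-H3 forms while Mn3-H3 breaks. The drawn end has O7 as an alkoxide with a negative charge on the organic partner, and Mn3 as a cation with its pincer and carbon monoxide ligands still in place. How far has H3 travelled between Mn3 and C8 at the top? Is O7 already in reach of H1 there, and does H1 leave N1? Does the pincer stay on the metal throughout? Does H3 part fully from Mn3 at the finish? How much energy separates the three points? Bond lengths at the start and the end are left out, as too few were checked. The moving hydrogen comes first. C8-H3 measures 1.55 Å at the top, and at the top Mn3-H3 measures 1.75 Å. At the top the angle Mn3-H3-C8 comes to 146°. The carbonyl group and the amine hydrogen come next. O7-C8 reads 1.27 Å at the top. At the top O7···H1 is 1.68 Å, and at the top N1-H1 measures 1.04 Å. The pincer donors complete the picture. At the top Mn3-N1 measures 2.12 Å, and Mn3-P4 comes to 2.34 Å at the top. At the top Mn3-P6 reads 2.28 Å. The finish comes next. At the end H3 still bridges to Mn3, a contact that is not drawn. H1 stays on N1, and at the end it holds O7 in an ion pair, and its own move was not followed. The energies follow. OrbMol v2 imitates ωB97M-V/def2-TZVPD, and a small network trained at that level on like steps corrected its electronic energies. The complex was treated as a singlet at all three points. Barriers count from the first minimum, as gas-phase electronic energy. The path passes through a saddle point 23.4 kcal/mol above the start. The start is one located arrangement of the partners, in one conformer, which need not be the lowest. Counted from the start, the final form is 21.8 kcal/mol higher, and the finish faces a return barrier of 1.6 kcal/mol. In one direction, forward or back, the barrier is near the method's error. Zero-point energy is not part of the electronic energies, and a hydrogen moves in this step. Only this one step of the cycle was computed.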